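The bonds to be made and broken stand in `COC(=O)C[C:4]1=[CH:7][CH2:5]O[CH2:8]1>>COC(=O)C[c:4]1[cH:7][cH:5]o[cH:8]1.[H][H]`: H5-H8 forms, H5-C5 breaks and C8-H8 breaks. As drawn, from left to right, this step is a loss of dihydrogen from a five-membered ring (a 1,4-elimination across the ring). The starting material is `COC(=O)C[C:4]1=[CH:7][CH2:5]O[CH2:8]1`, a dihydrofuran carrying a side chain that ends in a methyl ester. Its ring has five atoms: C4, C7, C5, the ring oxygen and C8. The oxygen stands between C5 and C8. Each of these two carbons is a ring methylene with two hydrogens, and one hydrogen on each is named after its carbon: H5 on C5, H8 on C8. C4 and C7 are joined by the one double bond of the ring. C7 bears one hydrogen and is bonded to C5. C4 bears the side chain and is bonded to C8. That side chain is a methylene linked to the carbonyl carbon of the ester. The methylene, the carbonyl group and the methoxy group carry no labels, and the drawing leaves them untouched. The two hydrogens that leave sit on the two carbons flanking the ring oxygen, and they leave as dihydrogen, `[H][H]`. C5 and C8 each keep one hydrogen. C5-C7 rises to a double bond, C4-C8 rises to a double bond, and C7-C4 drops to a single bond. The new ring is that of the furan `COC(=O)C[c:4]1[cH:7][cH:5]o[cH:8]1`, with the side chain still on C4. Counted from the reactant at its lowest located minimum: electronic energies, gas phase, geometries from B3LYP-D3(BJ)/def2-SVP throughout. At B3LYP/def2-SVP this step's barrier is 53.5 kcal/mol, at B3LYP-D3(BJ)/def2-SVP 51.7 kcal/mol: a move by -1.8 kcal/mol. Of its class 159 steps are computed alike: for them that move has a median of -1.5 kcal/mol, and eight of ten lie between -2.1 kcal/mol and -0.9 kcal/mol: this step lies inside that span. In eight of ten or more of these steps the class's median, added to the barrier at B3LYP/def2-SVP, gave the barrier at B3LYP-D3(BJ)/def2-SVP to within 0.6 kcal/mol: on a next step of the class computed alike allow for that much. For this step the sum is 52.0 kcal/mol and the barrier at B3LYP-D3(BJ)/def2-SVP 51.7 kcal/mol: 0.3 kcal/mol apart, within the allowance; without the median added the miss is 1.8 kcal/mol; this step is itself among the 159 steps counted.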